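Which bonds change when this pyrone meets this alkyne, and how high is the barrier?

Start with the groups at the reacting atoms, as the drawing has them: `O=c1o[c:7](C(F)(F)F)[cH:2][cH:1][cH:9]1.FC(F)(F)[C:4]#[CH:8]>>O=C1O[C@:7]2(C(F)(F)F)[CH:2]=[CH:1][C@H:9]1[C:4](C(F)(F)F)=[CH:8]2`. The step drawn here, read from left to right, is a Diels-Alder reaction of a 2-pyrone with an alkyne.

The pyrone, `O=c1[cH:9][cH:1][cH:2][c:7](C(F)(F)F)o1`, is a six-membered ring of five carbons and one oxygen. The ring oxygen is bonded to C7 and to the carbonyl carbon. C7 carries a trifluoromethyl group and no hydrogen. From C7 a chain of ring carbons runs through C2 and C1 to C9, and C9 is bonded to the carbonyl carbon. C2, C1 and C9 each carry one hydrogen.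

The alkyne, `[CH:8]#[C:4]C(F)(F)F`, has its triple bond between C4 and C8. C4 carries the second trifluoromethyl group, and C8 is the terminal carbon with its hydrogen.

Now pair the ends as drawn. C9, the chain end next to the carbonyl carbon, is joined to C4, the alkyne carbon with the trifluoromethyl group. C7, the chain end with the ring oxygen and the other trifluoromethyl group, is joined to C8.

Two bonds form: C9-C4 and C7-C8. In the pyrone, C9-C1 drops to a single bond, C2-C7 drops to a single bond, and C1-C2 rises to a double bond. C4-C8 goes from a triple bond to a double bond.

The product, `O=C1O[C@:7]2(C(F)(F)F)[CH:2]=[CH:1][C@H:9]1[C:4](C(F)(F)F)=[CH:8]2`, is bicyclic, with a new six-membered ring made of carbons alone. C7 and C9 are its bridgeheads: C7 now bears C8, and C9 now bears C4 and keeps its hydrogen. The ring oxygen and the carbonyl carbon form the third bridge between them.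

Electronic energies in the gas phase, barriers from the separated molecules; both levels on geometries from B3LYP-D3(BJ)/def2-SVP. The barrier of this step: 24.4 kcal/mol at B3LYP/def2-SVP; 15.1 kcal/mol at B3LYP-D3(BJ)/def2-SVP; the move, -9.3 kcal/mol. Of its class 163 steps are computed alike: for them that move has a median of -9.9 kcal/mol, and eight of ten lie between -11.0 kcal/mol and -8.7 kcal/mol: this step lies inside that span. The barrier at B3LYP/def2-SVP with the class's median added came within 1.2 kcal/mol of the barrier at B3LYP-D3(BJ)/def2-SVP in eight of ten or more of these steps: allow for as much on a next step of the class. On this step itself 24.4 kcal/mol with the median added gives 14.5 kcal/mol, 0.6 kcal/mol from the 15.1 kcal/mol at B3LYP-D3(BJ)/def2-SVP: within that allowance; with nothing added the two barriers lie 9.3 kcal/mol apart; this step is one of the 163 steps counted.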